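`CC(C)(C)[C+]([CH:4]=[CH2:3])[CH:5]=[CH2:8]>>CC(C)(C)C1=[CH:5][CH2:8][CH2:3][CH+:4]1`

`COC[C+]([CH:4]=[CH2:3])[CH:5]=[CH2:8]>>COCC1=[CH:5][CH2:8][CH2:3][CH+:4]1`

As drawn, from left to right, either reaction is a 4 pi electrocyclic ring closure of a pentadienyl cation.

What stays the same in the tert-butyl member and the methoxymethyl member is the reacting skeleton: a chain of five carbons with the positive charge drawn on its central carbon and a vinyl arm on each side, one made of C4 and C3, the other of C5 and C8. The two chain ends join: C3-C8 forms, and no bond is drawn as breaking. In the same step, C3-C4 drops to a single bond and C5-C8 drops to a single bond. The one change is the group on the central carbon: a tert-butyl group in one member, a methoxymethyl group in the other. C4 and C5 lie between that carbon and the ends of the new bond, so the group sits further off from C3-C8. Each product is a five-membered carbon ring bearing its group on a ring carbon. There, the double bond runs from the group's carbon to C5, and the positive charge is drawn on C4.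

Every barrier below is computed at B3LYP-D3(BJ)/def2-SVP in the gas phase; a gap is called only where it is larger than 1.0 kcal/mol; the geometries come from B3LYP-D3(BJ)/def2-SVP for both kinds of energy, the harmonic frequencies from the same level; the two barriers have the same kind of zero: the reactant at its lowest located minimum; to get the zero-point-corrected energy, the harmonic vibrations' zero-point energy is added to the electronic energy.

The barriers in electronic energy are 7.8 kcal/mol for the tert-butyl member and 8.6 kcal/mol for the methoxymethyl member: 0.8 kcal/mol apart, and so too close to call.

In the zero-point-corrected energy the calculation gives 7.3 kcal/mol for the tert-butyl member and 8.4 kcal/mol for the methoxymethyl member, a gap of 1.1 kcal/mol with the tert-butyl member as the lower.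

The tert-butyl member's barrier moves by -0.5 kcal/mol from electronic energy to the zero-point-corrected energy, the methoxymethyl member's by -0.2 kcal/mol; taken as the methoxymethyl member's barrier less the tert-butyl member's, the gap is +0.8 kcal/mol in electronic energy and +1.1 kcal/mol in the zero-point-corrected energy, a move of 0.3 kcal/mol.

Over 45 counted pairs, made of 32 reactions of this class, 0.6 kcal/mol is the median size of a barrier's move and 0.1 kcal/mol that of a gap's; eight of ten gaps move by 0.2 kcal/mol or less; the order that is called in electronic energy, in 40 pairs, stands in the zero-point-corrected energy in 40, is turned round in none and is too close to call in none; this pair is among those counted.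

As for a further pair of this class, carry the gap over from electronic energy to the zero-point-corrected energy unchanged and allow 0.2 kcal/mol, which covers eight cases of ten; a barrier by itself moves by 0.6 kcal/mol in the median, at least twice as far as a gap (0.1 kcal/mol); none of these numbers says how accurate the harmonic treatment is.

This pair's gap moves by 0.3 kcal/mol, beyond the allowance of 0.2 kcal/mol; the order of the two is too close to call in electronic energy and called in the zero-point-corrected energy, with the tert-butyl member the lower.

How often such an estimate holds was counted on some computed cases of the class; for further cases it may hold less often.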